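Start with what hangs on the reacting carbons. The diene `C[C:6]1=[CH:2][CH:8]=[CH:7]C1` is a five-membered ring with one methylene group, and its diene ends are C6 and C7. C6 carries a methyl group and has no hydrogen; C7 carries a hydrogen. The inner diene carbons are C2 and C8. The partner `N#C[CH:1]=[CH2:5]` is an alkene whose C1 bears the cyano group, while C5 is a plain methylene end.

The product `C[C@@:6]12C[C@@H:7]([CH:8]=[CH:2]1)[C@H:1](C#N)[CH2:5]2` tells which end meets which. C6-C5 forms, joining the methyl-bearing carbon to the methylene end. C7-C1 forms, joining the hydrogen-bearing diene end to the carbon with the cyano group. Within the diene, C6-C2 drops to a single bond and C8-C7 drops to a single bond, while C2-C8 rises to a double bond. In the alkene, C5-C1 drops to a single bond. The result is a bicyclic skeleton in which the old methylene group bridges C6 and C7.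

At the saddle point the reacting atoms form a ring of six atoms, and the arrangement found is the exo one. The saddle point and the minima on both sides were optimised at B3LYP-D3(BJ)/def2-SVP; each other level is a single point on those geometries.

How high is the barrier, and how does the number depend on the level named with it? One convention before any energy: energies are given in electronic energy at B3LYP-D3(BJ)/def2-SVP in the gas phase, unless something else is named, and a barrier is counted from the separated molecules. For the geometry's own level the calculation finds a barrier in electronic energy above the separated molecules at B3LYP-D3(BJ)/def2-SVP in the gas phase that comes to 8.8 kcal/mol. The matching product side is a reaction energy in electronic energy between the separate, relaxed molecules of the two sides at B3LYP-D3(BJ)/def2-SVP in the gas phase that comes to -27.8 kcal/mol.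

What does the next level give? The single points there yield a barrier in electronic energy above the separated molecules at PBE0-D3(BJ)/def2-TZVP//B3LYP-D3(BJ)/def2-SVP in the gas phase that comes to 8.2 kcal/mol. As for the shift, going from B3LYP-D3(BJ)/def2-SVP to PBE0-D3(BJ)/def2-TZVP//B3LYP-D3(BJ)/def2-SVP, in electronic energy in the gas phase, moves the barrier, counted from the separated molecules, by 0.5 kcal/mol, which counts as about the same. The energy of the overall change comes out as a reaction energy in electronic energy between the separate, relaxed molecules of the two sides at PBE0-D3(BJ)/def2-TZVP//B3LYP-D3(BJ)/def2-SVP in the gas phase that comes to -33.4 kcal/mol.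

And the third level? Its answer for the climb is a barrier in electronic energy above the separated molecules at ωB97M-V/def2-TZVP//B3LYP-D3(BJ)/def2-SVP in the gas phase that comes to 13.7 kcal/mol. Computed for the overall change is a reaction energy in electronic energy between the separate, relaxed molecules of the two sides at ωB97M-V/def2-TZVP//B3LYP-D3(BJ)/def2-SVP in the gas phase that comes to -31.7 kcal/mol. Against the geometry's own level, going from B3LYP-D3(BJ)/def2-SVP to ωB97M-V/def2-TZVP//B3LYP-D3(BJ)/def2-SVP, in electronic energy in the gas phase, raises the barrier, counted from the separated molecules, by 5.0 kcal/mol.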